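At the reactant end of the path lie two separate molecules, `CC` and `N#CC(=O)O`. The step is drawn as `C[CH3:7].N#C[C:5](O)=[O:1]>>C[CH2:7][C:5](O)(C#N)[OH:1]`.

In the ethane, C7 is one of the two carbons and carries H7 among its hydrogens; the other carbon stays a methyl group throughout. In the second molecule, C5 is the carbon of a carboxylic acid group: it holds a double bond to O1, a hydroxyl group and a cyano group. In the drawn product, C5 has four neighbours joined by single bonds: C7, O1, the hydroxyl oxygen and the carbon of the cyano group. O1 now carries the former H7, so C5 bears two hydroxyl groups.

Setting the two sides against each other gives the list of changes. Two bonds form, C7-C5 and H7-O1. One bond breaks, C7-H7. C5-O1 drops to a single bond. H7 passes from C7 to O1, and C7 ends up bonded to C5. At the transition state the reacting atoms form a ring of four atoms.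

Two conventions apply to all that comes. Barriers are counted from the complex of the two partners; unless something else is named they are given in electronic energy, in the gas phase, at B3LYP-D3(BJ)/def2-SVP. Bond orders are Wiberg bond orders in the IAO basis and charges are IAO charges.

The atoms to watch on the way up are C7, C5, H7 and O1. Where do they stand partway up the climb, and what is the energy there? At 25% of the stretch of the path in which the bonds change the electronic energy at B3LYP-D3(BJ)/def2-SVP in the gas phase is 52.7 kcal/mol above the complex of the two partners, with C7-C5 at 2.18 Å (bond order 0.09), H7-O1 at 1.65 Å (0.02), C7-H7 at 1.05 Å (0.76).

The path has a single stage. The saddle point on it is the ring of C7, C5, O1 and H7. Where on the stretch does this transition state lie? The transition state lies at 55% of the stretch of the path in which the bonds change.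

How high does the ring of four atoms stand above the starting complex? The calculation finds a barrier of 81.9 kcal/mol in electronic energy above the complex of the two partners at B3LYP-D3(BJ)/def2-SVP in the gas phase. Beside it stands a barrier of 81.6 kcal/mol in electronic energy above the complex of the two partners at ωB97M-V/def2-TZVP//B3LYP-D3(BJ)/def2-SVP in the gas phase.

How far have the changes in the four bonds come at this point? Judged by how far the bond changes have come at the transition state, 49% on average (under 40% early, over 60% late), the transition state is central; the per cent of the stretch says where it lies on the way, which is another measure.

On the far side of the transition state the eye goes to H7, which started on C7 and is bound for O1. Where do C7, C5, H7 and O1 stand there? At 76% of the stretch of the path in which the bonds change the electronic energy at B3LYP-D3(BJ)/def2-SVP in the gas phase is 52.4 kcal/mol above the complex of the two partners, with C7-C5 at 1.99 Å (bond order 0.73), H7-O1 at 0.99 Å (0.75), C7-H7 at 1.83 Å (0.03). At 76% of that stretch the path is not yet at its end: the energy there lies 47.9 kcal/mol above the minimum at the product end of the path. The step as a whole carries a reaction energy of 4.5 kcal/mol in electronic energy between the minima at the two ends of the path at B3LYP-D3(BJ)/def2-SVP in the gas phase.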